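Start with what the forecaster had in hand: the drawn structures, the bonds that change, the level and the medium of the calculation, and what was being asked. It had no number from that calculation. The step as drawn is `C1(/S[C@@H](C(=O)N1)/[CH:5]=[C:6](\c1ccc(cc1)F)[O:8][CH2:3][CH:7]=[CH2:4])=N/N=C/C=C/c1ccccc1>>c1ccc(/C=C/C=N/N=C2\S[C@H]([C@H:5]([CH2:4][CH:7]=[CH2:3])[C:6](c3ccc(F)cc3)=[O:8])C(N2)=O)cc1`. The change drawn is a Claisen shift of an allyl enol ether.

In the reactant, O8 carries an allyl chain made of C3, C7 and C4, and a double bond joins C5 to C6. C6 bears the fluorophenyl ring. C5 bears a five-membered ring that holds sulfur and nitrogen. In the product, C4-C5 has formed and C3-O8 has broken, which leaves a ketone at C6 and a terminal double bond between C3 and C7. C6-C5 becomes single and O8-C6 becomes a double bond. On the allyl side, C7-C3 becomes a double bond and C4-C7 falls to a single bond.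

The forecaster reasoned that the new carbonyl group would drive the step. It thought that one sigma bond would have to stretch before the new one gained much strength. The forecaster began from the unsubstituted parent system and adjusted from there. The forecaster mistakenly thought that the aryl group on C6, which is in fact only cross-conjugated at the middle of the O8-C6-C5 unit, would spread charge and radical character as the carbon-oxygen bond loosens, and it expected that to bring the barrier down. The ring on C5 should offset part of that supposed gain, because C5 would become a tertiary centre. The forecaster concluded that the barrier would sit somewhat under that of the parent.

For the transition state, the forecaster pictured bond breaking running ahead of bond making. It judged that the aryl group and the substitution at C5 would make the structure slightly looser than in the parent. It expected C3-O8 to be strongly stretched. It also expected C4-C5 to stay long, with only modest bonding between those atoms.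

The neural network potential OrbMol v2 provided the energies and geometries. For all that follows, counting starts at the reactant-side minimum, with gas-phase electronic energy. The step has a reaction energy that comes to -16.3 kcal/mol between the two end minima. For the climb to the saddle point, the computation shows a 29.6 kcal/mol barrier. The blind forecast of 27.0 kcal/mol for the barrier lies 2.6 kcal/mol under the calculated value. The barrier is that of a single starting conformer.

Now the bonds themselves. Bond orders are Wiberg's, taken from GFN2-xTB. On the enol ether side the computed structure has C6-C5 with a bond order of 1.40 in the transition state and O8-C6 with a bond order of 1.39. The allyl side shows C7-C3 with a bond order of 1.40 and C4-C7 with a bond order of 1.53. The two bonds that form and break show C4-C5 with a bond order of 0.33 and C3-O8 with a bond order of 0.41.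

Turning to distances, the bond that breaks has C3-O8 at 1.44 Å at the path's reactant end, set against C3-O8 measuring 1.94 Å at the saddle. The guess of 1.98 Å for C3-O8 is 0.04 Å longer than the calculated value. The bond that forms has C4-C5 measuring 1.54 Å at the end of the path, set against C4-C5 measuring 2.25 Å at the saddle. The forecast of 2.35 Å for C4-C5 is 0.10 Å longer than the calculated value. The potential stands in for ωB97M-V in def2-TZVPD. A shift fitted to DFT on similar steps lowered the energy of the saddle point by three tenths of a kcal/mol.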